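Each partner carries a carbonyl group right on a reacting atom, as the drawing of the step shows: `COC(=O)[N:3]=[N+:4]=[N-:1].CNC(=O)[CH:6]=[CH2:5]>>CNC(=O)[C@@H:6]1[N:1]=[N:4][N:3](C(=O)OC)[CH2:5]1`. On the azide, N3 bears the methyl ester group, N4 sits in the middle of the nitrogen chain, and N1 at the far end bears nothing at all. On the alkene, C6 bears the methylamide group, while C5 is a plain methylene end. Two new bonds form, N3-C5 and N1-C6, so the nitrogen with the ester group ends up on the methylene carbon and the bare nitrogen on the carbon with the amide group. Walk round the product from C5 through N3, N4, N1 and C6 and back to C5: that is a ring of five atoms. C5-C6 drops to a single bond, and so does N3-N4.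

As drawn, from left to right, this step is a 1,3-dipolar cycloaddition of an azide to an alkene.

As a synthetic chemist I want two things from the calculation. How high is the barrier to this ring closure, and how much energy does the step release? Then comes a question I rarely ask: how much do those figures depend on the level chosen?

The setting, unless another is named: electronic energy, B3LYP-D3(BJ)/def2-SVP, the gas phase, with a barrier measured from the separated molecules. The saddle point and the minima on both sides were optimised at B3LYP-D3(BJ)/def2-SVP, and each further level below is a single point on those geometries.

The starting figure for the step is a 10.6 kcal/mol barrier above the separated molecules, in electronic energy at B3LYP-D3(BJ)/def2-SVP in the gas phase. Beside it stands a reaction energy that comes to -31.6 kcal/mol between the separate, relaxed molecules of the two sides, in electronic energy at B3LYP-D3(BJ)/def2-SVP in the gas phase.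

What does B3LYP/def2-SVP make of these structures? It gives a 16.8 kcal/mol barrier above the separated molecules, in electronic energy at B3LYP/def2-SVP//B3LYP-D3(BJ)/def2-SVP in the gas phase. For the whole step it gives a reaction energy that comes to -25.8 kcal/mol between the separate, relaxed molecules of the two sides, in electronic energy at B3LYP/def2-SVP//B3LYP-D3(BJ)/def2-SVP in the gas phase. With B3LYP-D3(BJ)/def2-SVP as the reference, B3LYP/def2-SVP//B3LYP-D3(BJ)/def2-SVP gives a barrier, counted from the separated molecules, that is 6.2 kcal/mol higher, in electronic energy in the gas phase.

Now another functional on the same basis set: what does ωB97X-D/def2-SVP give? The answer for the barrier is a 14.9 kcal/mol barrier above the separated molecules, in electronic energy at ωB97X-D/def2-SVP//B3LYP-D3(BJ)/def2-SVP in the gas phase. The ring product then comes with a reaction energy that comes to -37.9 kcal/mol between the separate, relaxed molecules of the two sides, in electronic energy at ωB97X-D/def2-SVP//B3LYP-D3(BJ)/def2-SVP in the gas phase. With B3LYP-D3(BJ)/def2-SVP as the reference, ωB97X-D/def2-SVP//B3LYP-D3(BJ)/def2-SVP gives a barrier, counted from the separated molecules, that is 4.3 kcal/mol higher, in electronic energy in the gas phase.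

One change remains, and it is the basis set. Here the pass over to the ring stands at a 19.4 kcal/mol barrier above the separated molecules, in electronic energy at ωB97X-D/def2-TZVP//B3LYP-D3(BJ)/def2-SVP in the gas phase. The two sides of the step are then separated by a reaction energy that comes to -30.6 kcal/mol between the separate, relaxed molecules of the two sides, in electronic energy at ωB97X-D/def2-TZVP//B3LYP-D3(BJ)/def2-SVP in the gas phase. With B3LYP-D3(BJ)/def2-SVP as the reference, ωB97X-D/def2-TZVP//B3LYP-D3(BJ)/def2-SVP gives a barrier, counted from the separated molecules, that is 8.8 kcal/mol higher, in electronic energy in the gas phase.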